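Which groups sit at the reacting atoms of `CC(C)[C:7]1([Se@:2](C)=[O:4])CCC[CH2:6]1>>CC(C)[C:7]1=[CH:6]CCC1.C[Se:2][OH:4]`?

The step drawn here, read from left to right, is a selenoxide syn elimination.

The reactant `CC(C)[C:7]1([Se@:2](C)=[O:4])CCC[CH2:6]1` is built on a five-membered carbon ring. One ring carbon, C7, bears an isopropyl group and Se2, and it carries no hydrogen. Se2 is a stereocentre: it bears a methyl group and O4, the oxygen drawn with a double bond to selenium. The ring neighbour of C7 is C6, a methylene carbon, and H6 is one of its two hydrogens.

Which bonds change, and between which atoms? Two bonds break and one forms. The H6-C6 bond breaks and the H6-O4 bond forms, which carries the hydrogen from carbon to the oxygen on selenium. In the same step the C7-Se2 bond breaks, and C6-C7 rises to a double bond.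

What does each reacting atom bear in the products? In the alkene `CC(C)[C:7]1=[CH:6]CCC1`, C7 carries the isopropyl group and C6 one hydrogen. The second product, `C[Se:2][OH:4]`, has selenium bearing the methyl group and a hydroxyl group, made up of O4 and the former H6, through a single bond to oxygen.

Gas phase, electronic energies, barriers from the reactant at its lowest located minimum; the geometries come from B3LYP-D3(BJ)/def2-SVP. +1.0 kcal/mol: by so much this step's barrier moves from B3LYP/def2-SVP, 14.4 kcal/mol, to B3LYP-D3(BJ)/def2-SVP, 15.4 kcal/mol. Over 151 steps of the class, computed alike, that change has a median of +0.8 kcal/mol; its middle eight tenths run from +0.1 kcal/mol to +1.9 kcal/mol: this step lies inside that span. Here the allowance outweighs the class's median move, +0.8 kcal/mol; the B3LYP-D3(BJ)/def2-SVP barrier of a next step computed alike is estimated from its B3LYP/def2-SVP barrier by adding the class's median, and 1.1 kcal/mol is the allowance: eight of ten or more of the steps counted came within the allowance. Taken as it is, this step's barrier at B3LYP/def2-SVP misses the one at B3LYP-D3(BJ)/def2-SVP by 1.0 kcal/mol; adding the median gives 15.2 kcal/mol and leaves 0.2 kcal/mol: within the allowance. The 151 steps counted include this step. This step's barrier is better taken from ωB97M-V/def2-TZVP, which on the same geometries gives 23.9 kcal/mol.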